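`C[c:3]1[n:9][n:4][n:1](-c2ccc(Cl)cc2)[n:7]1`

A methyl group sits on C3 and a chlorophenyl group on N1 of `C[c:3]1[n:9][n:4][n:1](-c2ccc(Cl)cc2)[n:7]1`. The starting molecule is a ring of five atoms, one carbon and four nitrogens. Going round it from C3, one meets N9, N4, N1 and N7, and N7 closes the ring back to C3. N9, N4 and N7 carry no substituent at all. So the two groups stand on ring atoms separated by N7 alone, and the way round the other side passes through N9 and N4.

What does the arrow do to this ring? The step as drawn is `C[c:3]1[n:9][n:4][n:1](-c2ccc(Cl)cc2)[n:7]1>>C[C:3]#[N+:7][N-:1]c1ccc(Cl)cc1.[N:9]#[N:4]`. The step drawn here, read from left to right, is a loss of dinitrogen from a 2,5-disubstituted tetrazole to a nitrile imine. Two ring bonds break, C3-N9 and N1-N4. That takes N9 and N4 out of the ring as `N#N`, in which these two atoms are drawn with a triple bond between them. What is left is the open chain `C[C:3]#[N+:7][N-:1]c1ccc(Cl)cc1`, where the methyl group stays on C3 and the chlorophenyl group stays on N1. C3-N7 is drawn there as a triple bond. N7 is drawn with a plus sign and N1 with a minus sign.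

From the structures alone, how many stages should the path have? The forecaster expected no intermediate. It reasoned that the electrons of the two breaking sigma bonds would flow directly into the two new pi systems. The path should then run through a single transition state in one stage.

How high should that transition state stand? The forecaster reasoned that a stable ring would give way here to a high-energy dipole. It expected the aryl group on N1 to spread the anionic character of the dipole. It expected the methyl group on C3 to add a little stabilization. Both should lower the barrier somewhat. From these pulls it guessed a value for the barrier.

Which of the two breaking bonds should give way first? The forecaster thought N1-N4 intrinsically weaker than C3-N9. It reasoned that stretching N1-N4 would let the aryl-bearing nitrogen begin to take on its anionic character and would let the dinitrogen unit begin to form. It expected C3-N9 to lengthen later along the path.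

And where on the path should the transition state fall? The forecaster argued that the fragmentation would be uphill toward two separate species. It concluded that the transition state would already show much of the triple-bond character of both fragments and would be late.

Now the path itself, starting from the ring. For what follows, energies are given in electronic energy at B3LYP-D3(BJ)/def2-SVP in the gas phase, unless something else is named, and a barrier is counted from the minimum at the reactant end of the path. Bond orders are Wiberg bond orders in the IAO basis and charges are IAO charges. The bonds to look at are the two ring bonds that break. In the calculation, at 2% of the stretch of the path in which the bonds change the electronic energy at B3LYP-D3(BJ)/def2-SVP in the gas phase is 11.1 kcal/mol above the minimum at the reactant end of the path, with C3-N9 at 1.37 Å (bond order 1.28), N1-N4 at 1.44 Å (1.15).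

Which of these two bonds moves first? N1-N4 is half changed at 31% of the stretch of the path in which the bonds change. For the other ring bond, C3-N9 is half changed at 55% of that stretch. The sequence: the blind forecast that N1-N4 would change before C3-N9 along the path holds: along the path C3-N9 lags behind N1-N4.

Where does the transition state stand on this stretch? The transition state lies at 60% of the stretch of the path in which the bonds change. The two ring bonds are once more the thing to look at there: at 60% of the stretch of the path in which the bonds change the electronic energy at B3LYP-D3(BJ)/def2-SVP in the gas phase is 38.7 kcal/mol above the minimum at the reactant end of the path, with C3-N9 at 1.78 Å (bond order 0.54), N1-N4 at 2.19 Å (0.30). The point at 60% of that stretch is not the path's end: its energy stands 20.7 kcal/mol above the minimum at the product end of the path. The step comes to a reaction energy of 18.0 kcal/mol in electronic energy between the minima at the two ends of the path at B3LYP-D3(BJ)/def2-SVP in the gas phase.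

What barrier does the transition state make? The climb comes out as a barrier in electronic energy above the minimum at the reactant end of the path at B3LYP-D3(BJ)/def2-SVP in the gas phase that comes to 38.7 kcal/mol. Beside it stands a barrier in electronic energy above the minimum at the reactant end of the path at ωB97M-V/def2-TZVP//B3LYP-D3(BJ)/def2-SVP in the gas phase that comes to 46.3 kcal/mol. As for the barrier, the blind forecast of 39.0 kcal/mol for the barrier in electronic energy above the minimum at the reactant end of the path at B3LYP-D3(BJ)/def2-SVP in the gas phase lies 0.3 kcal/mol over the calculated value and counts as a hit.

And the position of the transition state? The blind forecast that the transition state would be late holds: judged by how far the bond changes have come, the transition state is late.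

And how many stages does the path run through? The forecast that the path would run in one stage holds: the path runs in one stage.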